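In `COc1ccc([C:3]2=[CH:4][CH2:8][O:1][S@:7](=O)[CH2:9]2)cc1>>COc1ccc([C:3]([CH:4]=[CH2:8])=[CH2:9])cc1.O=[S:7]=[O:1]`, one substituent sits on the carbon skeleton of the reactant: a para-methoxyphenyl ring, attached to C3. C3 is doubly bonded to C4, and C4 carries one hydrogen. C3 is also joined to the methylene carbon C9, and C4 to the methylene carbon C8. C8 bears the oxygen O1, C9 bears the sulfur S7, and O1 and S7 are bonded to each other, so a six-membered ring closes through C3, C4, C8, O1, S7 and C9. S7 carries a further oxygen, doubly bonded and outside this ring, and the drawing gives S7 a defined configuration. C8 and C9 each hold two hydrogens and no other group. The methoxy group stands on the aryl ring, para to the bond to C3, so it is attached to none of the atoms of the six-membered ring. The products are the diene `C=CC(=C)c1ccc(OC)cc1` and sulfur dioxide `O=S=O`.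

As drawn, from left to right, this step is a retro-hetero-Diels-Alder loss of sulfur dioxide from a sultine to a diene.

Two bonds break in this step, C9-S7 and C8-O1, and each joins a methylene carbon of the ring to a heteroatom. As drawn, no bond forms between atoms that were unbonded in the reactant. The other changes are changes of order among bonds already present. C9-C3 rises to a double bond, and C4-C8 rises to a double bond. C3-C4 drops to a single bond and stands in the middle of the diene, whose two terminal carbons are C8 and C9. O1-S7 rises to a double bond, and S7 leaves with O1 and its second oxygen as sulfur dioxide. The aryl ring stays on C3, which is an inner carbon of the diene, and the methoxy group is untouched. The transition state has endo shape, with the reacting atoms in a ring of six atoms.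

Energies are electronic, at B3LYP-D3(BJ)/def2-SVP in the gas phase, counted from the minimum at the reactant end of the path; how far a bond has come means the share made of its change in Wiberg bond order between the path's two ends. The barrier comes to 18.3 kcal/mol, the reaction energy to +9.1 kcal/mol. The saddle point has C9-S7 at 2.18 Å (bond order 0.47) and C8-O1 at 2.02 Å (bond order 0.36). 57%: so far, on the mean, the two breaking bonds have come at the saddle point; over 63 steps of the class, computed alike, the median is 56%, and the middle eight tenths run from 52% to 57%: this step lies at the upper edge of that span, within a point of its end. These steps split at their median reaction energy, +7.4 kcal/mol: the less uphill half has its saddle points at a median of 54%, the other half at 56%: in this class the bonds have come less far at the saddle points of the less uphill steps; this step is of the more uphill half. Beside two other classes computed alike, from the most downhill on, each with its median reaction energy and the median of how far the bonds have come at its saddle points: a 1,2-shift of hydrogen in a singlet carbene, 74 steps: -53.6 kcal/mol, 48%; a [3,3]-sigmatropic rearrangement of an allylic imidate to an amide (the Overman type), 90 steps: -19.1 kcal/mol, 45%; this step's class, 63 steps: +7.4 kcal/mol, 56%. Within 4 points of the median of this step's class: there lie eight of ten or more of its steps, and so much a next step of the class has to allow for; less far the less uphill that next step is.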